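Take the reaction as drawn, `CC/[CH:7]=[N+:5](/C)[O-:2].O=C1OC[CH:4]=[CH:8]1>>CC[C@@H:7]1[N:5](C)[O:2][C@H:8]2C(=O)OC[C@@H:4]12`, and look with me at what sits on the reacting atoms. In the left partner, C7 carries an ethyl group and one hydrogen, and it is double-bonded to N5. N5 carries a methyl group and O2, with a positive formal charge on N5 and a negative one on O2. The right partner is a five-membered ring ester. There, C8 stands next to the carbonyl carbon, and C4 stands next to the ring's methylene group, which in turn is bound to the ring oxygen. C4 and C8 are joined by the ring's double bond.

As drawn, from left to right, this step is a 1,3-dipolar cycloaddition of a nitrone to an alkene.

Now compare the two sides of the arrow. C7-C4 forms and O2-C8 forms, and these two new bonds close a five-membered ring of C7, N5, O2, C8 and C4. C7-N5 drops to a single bond, and C4-C8 drops to a single bond as well. You can see that C4 and C8 belong to both rings on the right-hand side, and that the formal charges on N5 and O2 are gone there.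

Let us walk along the path. What follows is electronic energy at B3LYP-D3(BJ)/def2-SVP in the gas phase, with each barrier counted from the complex of the two partners, wherever nothing else is named. One more convention: by bond order is meant the Wiberg bond order in the IAO basis. The path runs in one stage.

Keep your eye on the computed distances C7-C4 and O2-C8. Once 23% of the stretch of the path in which the bonds change lies behind, the electronic energy at B3LYP-D3(BJ)/def2-SVP in the gas phase has come to 9.8 kcal/mol above the complex of the two partners; C7-C4 measures 2.39 Å (bond order 0.16), O2-C8 measures 2.41 Å (0.12).

Where does the transition state lie? The transition state lies at 48% of the stretch of the path in which the bonds change.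

How high is it? In the calculation this step has a barrier of 15.2 kcal/mol in electronic energy above the complex of the two partners at B3LYP-D3(BJ)/def2-SVP in the gas phase. Right beside it stands a barrier of 19.2 kcal/mol in electronic energy above the complex of the two partners at ωB97M-V/def2-TZVP//B3LYP-D3(BJ)/def2-SVP in the gas phase.

And how far have the bond changes come at that point? Judged by how far the bond changes have come at the transition state, 41% on average (under 40% early, over 60% late), the transition state is central; the per cent of the stretch says where it lies on the way, which is another measure. In the optimised structure of the transition state the reacting atoms form a ring of five atoms, and the shape is endo: the rest of the alkene's ring, the one that holds C4 and C8, points to the side of N5.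

Go on along the path, and look again at C7-C4 and O2-C8. Once 98% of the stretch of the path in which the bonds change lies behind, the electronic energy at B3LYP-D3(BJ)/def2-SVP in the gas phase has come to 9.8 kcal/mol below the complex of the two partners; C7-C4 measures 1.58 Å (bond order 0.94), O2-C8 measures 1.56 Å (0.86).

The path goes on beyond the point at 98% of that stretch: the energy there is still 6.0 kcal/mol above the minimum at the product end of the path. For the whole step the calculation gives a reaction energy of -15.8 kcal/mol in electronic energy between the minima at the two ends of the path at B3LYP-D3(BJ)/def2-SVP in the gas phase.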